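Which bonds have to be made and broken in `C=C[C:3]#[N+:5][O-:7].C/[N:2]=[CH:6]/CC(F)F>>C=C[C:3]1=[N:5][O:7][C@H:6](CC(F)F)[N:2]1C`, and how high is the barrier?

As drawn, from left to right, this step is a 1,3-dipolar cycloaddition of a nitrile oxide to an imine.

Two bonds have to be made: C3-N2 and O7-C6. Nothing between the reacting atoms has to come apart entirely. C3-N5 is a triple bond in the starting molecule and a double bond in the product. N2-C6 is a double bond in the imine and drops to a single bond. N5-O7 is drawn as a single bond on both sides.

Now look at what carries these atoms. In `C=C[C:3]#[N+:5][O-:7]`, the nitrile oxide, the reacting unit runs C3, N5, O7. N5 has a formal positive charge and O7 a formal negative charge. C3 bears a vinyl group. In `C/[N:2]=[CH:6]/CC(F)F`, the imine, N2 bears a methyl group. C6 bears one hydrogen and a two-carbon chain: a methylene group, then a carbon with two fluorine atoms and one hydrogen.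

The pairing is therefore the nitrile carbon C3 with the imine nitrogen N2, and the oxide oxygen O7 with the imine carbon C6. At the saddle point the reacting atoms form a ring of five atoms.

The new molecule, `C=C[C:3]1=[N:5][O:7][C@H:6](CC(F)F)[N:2]1C`, holds a ring of five atoms, closed by the new bonds C3-N2 and O7-C6, and it has no formal charges. C3 keeps the vinyl group, N2 keeps the methyl group, and C6 now has four different substituents and is drawn with a defined configuration.

Electronic energies in the gas phase, barriers from the separated molecules; both levels on geometries from B3LYP-D3(BJ)/def2-SVP. Between B3LYP/def2-SVP and B3LYP-D3(BJ)/def2-SVP this step's barrier moves by -8.0 kcal/mol: from 10.7 kcal/mol to 2.7 kcal/mol. Its class, 66 steps computed alike, has a median of -7.9 kcal/mol for that change, with eight of ten from -9.1 kcal/mol to -5.9 kcal/mol: this step lies inside that span. What to allow for on a next step of this class computed alike: 2.0 kcal/mol around the barrier at B3LYP/def2-SVP with the class's median added, as in eight of ten or more of these steps. On this step itself 10.7 kcal/mol with the median added gives 2.8 kcal/mol, 0.1 kcal/mol from the 2.7 kcal/mol at B3LYP-D3(BJ)/def2-SVP: within that allowance; without the median added the miss is 8.0 kcal/mol; this step is itself among the 66 steps counted.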